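A: Begin with the rings. Case A is this one: `C(Nc1ccc(cc1)F)(C1(C(Nc2c[c:2]([CH2:6]N(C)C)[c:3]([cH:4]c2)-[c:8]2[cH:1]ccc3[nH]nc([c:7]32)N)=O)CC1)=O`

B: A benzene ring joined by the single bond C3-C8 to the six-membered ring of a fused pair, and the five-membered ring of that pair holds two adjacent nitrogens and an amino group.

A: The benzene ring also carries a dimethylaminomethyl group and an amide nitrogen. That amide leads to a cyclopropane, whose same carbon holds a second amide ending in a fluorophenyl ring.

B: Next to the axis of case A, C4 bears a hydrogen, C2 bears a methylene carbon, C1 bears a hydrogen and C7 belongs to a fused ring. Going through the plane brings C2 of case A past C1 and C4 past C7.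

A: Both geometries and energies were taken from the neural network potential OrbMol v2.

B: Now case B: `c1c[cH:12][c:10](-[c:16]2[c:15](ccc(C#N)[cH:13]2)[CH2:11]O[C@@H](c2n(cnc2)C)c2ccc(cc2)C#N)[c:9]2c1cccn2`

A: Here a benzene ring with a cyano group is joined through C16-C10 to a fused pair of six-membered rings, and one of those rings contains a nitrogen. From the benzene ring, a chain through an ether oxygen reaches a carbon that carries a methylimidazole and a cyanophenyl ring.

B: Next to the axis of case B, C13 bears a hydrogen, C15 bears a methylene carbon, C12 bears a hydrogen and C9 belongs to a fused ring. At the transition state C15 of case B faces C12 and C13 faces C9.

A: The last is case C: `[c:20]1(-[c:21]2[cH:23]ccc[c:17]2[CH2:22]N(C)C)[c:19]2n(n[cH:18]1)c(-c1cc(ccc1)NC(=O)c1cc(C(F)(F)F)ccc1)ccn2`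

B: A benzene ring with a dimethylaminomethyl group is joined through C21-C20 to the five-membered ring of another fused pair. That five-membered ring shares a nitrogen with a six-membered ring, and the pair holds three nitrogens in all. The six-membered ring carries a phenyl ring, and an amide links that phenyl ring to a trifluoromethylphenyl ring.

A: Of the four atoms beside the axis of case C, C19 belongs to a fused ring, C18 bears a hydrogen, C17 bears a methylene carbon and C23 bears a hydrogen. Going through the plane brings C17 of case C past C18 and C23 past C19.

B: All three joins look alike on paper, each a single bond between two aromatic rings.

A: In each the step is a biaryl-type turn through the plane.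

B: How do the barriers rank?

A: Geometry first, along each path. The twist about C3-C8 of case A reads 10° at the transition state, against about 80° before the turn and about 65° after the turn. The angle between the two ring planes of case B goes from about 60° before the turn to 4° in the transition state and to about 70° after the turn. The angle between the two ring planes of case C moves from about 45° through 4° in the transition state to about 75°.

B: Now the hydrogens that meet during the passage. Where C2 of case A passes C1, H6···H1 closes to 1.76 Å in the transition state. Where C15 of case B passes C12, H11···H12 closes to 1.83 Å at the saddle. Where C17 of case C passes C18, the nearest approach is H22···H18 at 1.98 Å.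

A: The potential was trained to match ωB97M-V in def2-TZVPD.

B: Then on to the energies.

A: The measure is gas-phase electronic energy, from the starting minimum.

B: The profiles give a 3.4 kcal/mol barrier for case C and a saddle point 15.8 kcal/mol above the start for case B. The remaining profile gives a 21.0 kcal/mol barrier for case A.

A: A single starting conformer stands behind each barrier.

B: The end minus the start of case A is 0.6 kcal/mol, too little to call one the lower.

A: One saddle point was computed for each molecule, and others may exist.

B: The step of case B ends 1.3 kcal/mol above its start.

A: The molecules differ in more than the groups beside the axis.

B: The end of case C lies 1.0 kcal/mol above the start.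

A: Ranked by rising barrier: case C, case B, case A.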